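As drawn in `C/[N:5]=[N+:9](\C)[N-:3]c1cc(F)cc(F)c1.Br[C:6]#[CH:8]>>C[N:5]1[N:9](C)[N:3](c2cc(F)cc(F)c2)[CH:8]=[C:6]1Br`, a methyl group sits on N5 and another methyl group on N9, while N3 carries a phenyl ring with fluorine at both meta positions; on the alkyne, C6 bears bromine and C8 bears hydrogen. One molecule is a chain of three nitrogens in which N5 is double-bonded to N9, N9 has a formal positive charge and N3 has a formal negative charge. The other molecule is bromoacetylene, whose triple bond joins C6 to C8. The two end nitrogens of the chain add across that triple bond. Two bonds form and none breaks: N5-C6 forms between the methyl-bearing end nitrogen and the bromine-bearing carbon, and N3-C8 forms between the aryl-bearing end nitrogen and the hydrogen-bearing carbon. Of the two ways in which the ends of the chain can meet the alkyne, this is the one drawn. N5-N9 drops to a single bond. C6-C8 drops from a triple to a double bond. The product holds a new five-membered ring of three nitrogens and two carbons. In that ring, neither N9 nor N3 carries a formal charge.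

A card (the numbers of one class's reactions, counted together) of this reaction's class rests on 46 reactions that we have computed ourselves; each is, as drawn, a 1,3-dipolar cycloaddition of an azimine to an alkyne; they all pair an azimine that bears methyl groups on its middle nitrogen and one end nitrogen and a group on the other, with a terminal alkyne; where a reaction has more than one path, the card counts the one that bonds the substituted carbon of the alkyne to the methyl-bearing end nitrogen of the dipole; they have 15 to 19 non-hydrogen atoms in all. Electronic energies throughout, at ωB97M-V/def2-TZVP//B3LYP-D3(BJ)/def2-SVP in the gas phase; barriers are measured from the separated molecules. With 13.3 kcal/mol as their median, eight of ten of the card's barriers fall between 10.8 kcal/mol and 17.9 kcal/mol. For a member left out, the estimate by the others' median lies 2.4 kcal/mol from its calculated barrier on the mean; it comes within two kcal/mol for 48% of the members. This reaction's own estimate, made without it, is 13.3 kcal/mol. For this reaction the calculation gives a barrier of 14.8 kcal/mol. That lies inside the span of the card's middle eight tenths. At 1.5 kcal/mol too low, the estimate's miss is smaller than the card's mean error of 2.4 kcal/mol. At the saddle point, N5-C6 measures 2.08 Å to 2.27 Å in eight of ten of the card's reactions, 2.14 Å by the card's estimate and 2.12 Å in the calculation; N3-C8 measures 2.05 Å to 2.25 Å in eight of ten of the card's reactions, 2.16 Å by the card's estimate and 2.22 Å in the calculation. In the calculation N3-C8 is the longer of the two forming bonds; the estimate has them equally long to within 0.03 Å.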